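`C[C:9]([CH:2]=[CH2:5])=[CH2:7].O=C1NC(=O)[CH:4]=[CH:1]1`

Each diene in this series carries one group on C9, an inner carbon of the chain of C7, C9, C2 and C5. The two outer carbons of that chain, C7 and C5, bear hydrogens alone, and C2 bears one hydrogen. On the other partner, `O=C1[CH:1]=[CH:4]C(=O)N1`, C1 and C4 each carry one hydrogen and one carbonyl carbon of the imide ring.

What do all the members share? The same partner meets every diene, as in `C[C:9]([CH:2]=[CH2:5])=[CH2:7].O=C1NC(=O)[CH:4]=[CH:1]1>>C[C:9]1=[CH:2][CH2:5][C@@H:1]2C(=O)NC(=O)[C@@H:4]2[CH2:7]1`. Two bonds form, C5-C1 and C7-C4, and the reacting atoms make a ring of six atoms at the transition state. C2-C9 rises to a double bond, while C5-C2, C9-C7 and C1-C4 each drop to a single bond.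

What differs from member to member? Only the group on C9 changes. That group stands one bond from C7, one bond from C2 and two bonds from C5, and it sits on neither new bond. By the atom joined to C9, the members fall into three groups. Carbon is joined to C9 in the methyl diene `C=CC(=C)C`, the ethyl diene `C=CC(=C)CC` and the trifluoromethyl diene `C=CC(=C)C(F)(F)F`. A halogen is joined to it in the fluoro diene `C=CC(=C)F`, the chloro diene `C=CC(=C)Cl` and the bromo diene `C=CC(=C)Br`. Oxygen is joined to it in the methoxy diene `C=CC(=C)OC`.

How high is the climb for each of them? For the energies from here on, barriers are counted from the separated molecules; unless something else is named they are given in electronic energy, in the gas phase, at ωB97M-V/def2-TZVP//B3LYP-D3(BJ)/def2-SVP. How does a carbon-bound group on C9 compare with the chloro group there? In the calculation, the barrier in electronic energy above the separated molecules at ωB97M-V/def2-TZVP//B3LYP-D3(BJ)/def2-SVP in the gas phase for the methyl member, 11.8 kcal/mol, is lower than that for the chloro member, 13.1 kcal/mol. Within the carbon-bound groups, the barrier in electronic energy above the separated molecules at ωB97M-V/def2-TZVP//B3LYP-D3(BJ)/def2-SVP in the gas phase for the trifluoromethyl member, 11.8 kcal/mol, and that for the ethyl member, 11.1 kcal/mol, are about the same. Among the halogens, the barrier in electronic energy above the separated molecules at ωB97M-V/def2-TZVP//B3LYP-D3(BJ)/def2-SVP in the gas phase for the fluoro member, 14.1 kcal/mol, is higher than that for the bromo member, 12.9 kcal/mol. The methoxy diene, the one member joined through oxygen, comes out with a 12.4 kcal/mol barrier in electronic energy above the separated molecules at ωB97M-V/def2-TZVP//B3LYP-D3(BJ)/def2-SVP in the gas phase for the methoxy member. The seven members span a range of 3.0 kcal/mol between the lowest and the highest value of the barrier in electronic energy above the separated molecules at ωB97M-V/def2-TZVP//B3LYP-D3(BJ)/def2-SVP in the gas phase in the series.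

Where on the path does the saddle point stand, and how evenly do the two new bonds change there? For all that is said on bonds, bond orders are Wiberg bond orders in the IAO basis, at B3LYP-D3(BJ)/def2-SVP. The transition state is early in all seven members. In rising order of the synchronicity at the transition state: the methoxy member, 0.87; the methyl member, 0.95, and the chloro member, 0.96, and the fluoro member, 0.96, and the bromo member, 0.97, and the ethyl member, 0.97, and the trifluoromethyl member, 0.99, about the same. Taken bond by bond in the methoxy diene, C5-C1 stands at 29% of its change in bond order at the transition state of the methoxy member, and C7-C4 stands at 38% of its change in bond order.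

One quantity remains: the energy between the two sides of the reaction. Among the carbon-bound groups, the calculation arrives at a reaction energy of -51.3 kcal/mol in electronic energy between the separate, relaxed molecules of the two sides at ωB97M-V/def2-TZVP//B3LYP-D3(BJ)/def2-SVP in the gas phase for the methyl member. Beside it stands a reaction energy of -51.8 kcal/mol in electronic energy between the separate, relaxed molecules of the two sides at ωB97M-V/def2-TZVP//B3LYP-D3(BJ)/def2-SVP in the gas phase for the ethyl member. The third of these groups comes with a reaction energy of -52.9 kcal/mol in electronic energy between the separate, relaxed molecules of the two sides at ωB97M-V/def2-TZVP//B3LYP-D3(BJ)/def2-SVP in the gas phase for the trifluoromethyl member. Among the halogens there is a reaction energy of -49.2 kcal/mol in electronic energy between the separate, relaxed molecules of the two sides at ωB97M-V/def2-TZVP//B3LYP-D3(BJ)/def2-SVP in the gas phase for the fluoro member. Next comes a reaction energy of -50.5 kcal/mol in electronic energy between the separate, relaxed molecules of the two sides at ωB97M-V/def2-TZVP//B3LYP-D3(BJ)/def2-SVP in the gas phase for the chloro member. The heaviest halogen in the series has a reaction energy of -50.7 kcal/mol in electronic energy between the separate, relaxed molecules of the two sides at ωB97M-V/def2-TZVP//B3LYP-D3(BJ)/def2-SVP in the gas phase for the bromo member. The group joined through oxygen has a reaction energy of -49.0 kcal/mol in electronic energy between the separate, relaxed molecules of the two sides at ωB97M-V/def2-TZVP//B3LYP-D3(BJ)/def2-SVP in the gas phase for the methoxy member.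

Does the reaction energy go along with the barrier here?

Among the seven members, in every pair that differs in both, the lower barrier in electronic energy above the separated molecules at ωB97M-V/def2-TZVP//B3LYP-D3(BJ)/def2-SVP in the gas phase goes with the lower reaction energy between the separate, relaxed molecules of the two sides; in three further pairs the barrier differs though the reaction energy does not.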